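`CC(=O)[C:2]#[N+:3][O-:4].CC(C)[C:1]#[CH:8]`

C2-C8 and O4-C1 are the two pairs of atoms to watch in `CC(=O)[C:2]#[N+:3][O-:4].CC(C)[C:1]#[CH:8]>>CC(=O)[c:2]1[n:3][o:4][c:1](C(C)C)[cH:8]1`.

As drawn, from left to right, this step is a 1,3-dipolar cycloaddition of a nitrile oxide to an alkyne.

What are the two molecules on the left? The nitrile oxide is a chain of C2, N3 and O4. C2 is triple-bonded to N3, which carries the positive formal charge, and O4, bonded to N3, carries the negative one. An acetyl group stands on C2. The alkyne has its triple bond between C1 and C8. C8 is the terminal carbon and carries one hydrogen, while C1 carries an isopropyl group.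

Which bonds are new on the product side? C2-C8 forms, joining the carbon of the nitrile oxide to the hydrogen-bearing end of the alkyne. O4-C1 forms, joining the oxygen to the end with the isopropyl group.

Which bonds are gone? As drawn, no pair of bonded atoms comes apart. C2-N3 and C8-C1, both triple on the left, stand as ring bonds on the right.

What is the product? It is one molecule, an isoxazole, with a ring of five atoms running C2, N3, O4, C1, C8 and with no formal charges. Its two substituents stand on C2 and C1, the ring atoms on either side of C8.

Each reaction energy is taken between the separate, relaxed molecules of the two sides; both levels are run on one set of geometries, from B3LYP-D3(BJ)/def2-SVP; the energies are electronic, in the gas phase. From M06-2X/def2-TZVP to ωB97M-V/def2-TZVP this step's reaction energy goes from -86.3 kcal/mol to -90.3 kcal/mol, a shift of -4.0 kcal/mol. In this class, with 231 steps counted, the median shift is -4.8 kcal/mol, with eight of ten between -5.4 kcal/mol and -3.9 kcal/mol; among those counted, this step lies inside that span. With a further step of this class in hand, its reaction energy at M06-2X/def2-TZVP less 4.8 kcal/mol stands for the one at ωB97M-V/def2-TZVP, with a margin of 0.9 kcal/mol, that span's farthest reach from its median; the margin is on the shift between the two levels alone, not on how accurate either level is. On this step: -86.3 kcal/mol less 4.8 kcal/mol gives -91.1 kcal/mol; the calculation at ωB97M-V/def2-TZVP has -90.3 kcal/mol; the two values lie 0.8 kcal/mol apart, inside the margin.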